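What does the step `C=[C:4]=[C:3](N)[CH:1](C)[C:5](N)=O>>C=[C:4]([C:5](N)=O)/[C:3](N)=[CH:1]\C` do to its atoms, and what barrier does the calculation give for it? C5-C4 has to be made and C5-C1 has to be broken, while C3-C1 rises to a double bond and C3-C4 drops to a single bond. By its class are meant the steps of two public data sets, computed anew, that share its pattern of bonds formed, broken and changed in order between the same elements.

The reactant is an open-chain allene and an isomer of the product. Its cumulated carbons run from a terminal methylene through C4, the central carbon, to C3. C4 carries nothing beyond its two double bonds. C3 bears an amino group and is joined by a single bond to C1. C1 is a saturated carbon with one hydrogen, a methyl group and C5, the carbonyl carbon of a primary amide. The oxygen and the amino group of that amide stay on C5 throughout. The change is a shift of the whole amide group, attached through C5, from one end of the three-carbon chain C1, C3, C4 to the other. No hydrogen changes its place. At the saddle point the reacting atoms C1, C3, C4 and C5 form a ring of four atoms.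

The product is an open-chain diene. C4 now bears the amide group beside its methylene end, and C3 keeps its amino group. C1 is now an alkene carbon that bears its hydrogen and its methyl group, and as drawn that methyl group stands on the same side of the new double bond as C4.

Geometries from B3LYP-D3(BJ)/def2-SVP; on them electronic energies in the gas phase, barriers from the minimum at the reactant end of the path. 66.7 kcal/mol at B3LYP/def2-SVP, 65.9 kcal/mol at B3LYP-D3(BJ)/def2-SVP: this step's barrier moves by -0.8 kcal/mol between the two. That move has a median of -0.4 kcal/mol in its class (808 steps computed alike) and runs from -1.4 kcal/mol to +0.4 kcal/mol in eight of ten: this step lies inside that span. A small median move, -0.4 kcal/mol: what counts on a next step of this class computed alike is the allowance, 1.0 kcal/mol around the barrier at B3LYP/def2-SVP with the median added: it held in eight of ten or more of these steps. For this step too the sum came within the allowance: 66.3 kcal/mol, 0.4 kcal/mol from its barrier at B3LYP-D3(BJ)/def2-SVP; with nothing added the two barriers lie 0.8 kcal/mol apart; this step is one of the 808 steps counted.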